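The acetyl member is drawn as `CC(=O)/[CH:7]=[CH:9]/[CH:8]=[CH2:2].FC(F)[CH:4]=[O:3]>>CC(=O)[C@H:7]1[CH:9]=[CH:8][CH2:2][C@H:4](C(F)F)[O:3]1`, the methylthio member as `CS/[CH:7]=[CH:9]/[CH:8]=[CH2:2].FC(F)[CH:4]=[O:3]>>CS[C@H:7]1[CH:9]=[CH:8][CH2:2][C@H:4](C(F)F)[O:3]1`. Read from these structures, C7 carries the acetyl group through its carbonyl carbon in the one and the methylthio group through sulfur in the other, and nothing else differs. The partner in both is `[O:3]=[CH:4]C(F)F`, whose carbonyl carbon C4 bears a difluoromethyl group. C7 is itself an atom that gains a bond: C2-C4 and C7-O3 form, closing a six-membered ring.

The forecaster reasoned that the difluoromethyl group would drain density from the carbonyl. Such an aldehyde should want a diene that can push density toward C4. Sulfur on C7 should donate into the diene, and it should let C7 bear positive character when the oxygen comes near. The forecaster expected the acetyl group to withdraw density from the diene and to leave neither partner a good donor for the other. The forecaster concluded that the methylthio member would have the lower barrier, and it judged how wide the gap would be.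

Unless something else is named, barriers are counted from the separated molecules and given in electronic energy, in the gas phase, at ωB97M-V/def2-TZVP//B3LYP-D3(BJ)/def2-SVP. The blind forecast that the methylthio member would have the lower barrier holds: the barrier in electronic energy above the separated molecules at ωB97M-V/def2-TZVP//B3LYP-D3(BJ)/def2-SVP in the gas phase for the methylthio member, 13.5 kcal/mol, is lower than that for the acetyl member, 20.0 kcal/mol. On the size of the gap, the blind forecast of 7.0 kcal/mol for the gap by which the methylthio member would lie below the other, both barriers taken in electronic energy above the separated molecules at ωB97M-V/def2-TZVP//B3LYP-D3(BJ)/def2-SVP in the gas phase, came out 0.5 kcal/mol too large, which counts as a hit. In the calculation, the barrier in electronic energy above the separated molecules at ωB97M-V/def2-TZVP//B3LYP-D3(BJ)/def2-SVP in the gas phase of the acetyl member lies 6.5 kcal/mol above that of the methylthio member. A second pair of barriers stands beside that one: the barrier in electronic energy above the separated molecules at B3LYP-D3(BJ)/def2-SVP in the gas phase for the acetyl member, 13.3 kcal/mol, is higher than that for the methylthio member, 6.7 kcal/mol.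

The varied group stands on C7, and the bond closing there is C7-O3. By bond order is meant the Wiberg bond order in the IAO basis, at B3LYP-D3(BJ)/def2-SVP. In length, C7-O3 at the transition state of the acetyl member, 2.12 Å, is shorter than that bond at the transition state of the methylthio member, 2.25 Å. In bond order, the share of its change in bond order that C7-O3 has made at the transition state of the methylthio member, 22%, is smaller than that at the transition state of the acetyl member, 31%.

At the other end of the diene, C2 carries no varied group, and the bond closing there is C2-C4. C2-C4 at the transition state of the methylthio member, 1.97 Å, is shorter than that bond at the transition state of the acetyl member, 2.01 Å. For its bond order, the share of its change in bond order that C2-C4 has made at the transition state of the methylthio member, 50%, and that at the transition state of the acetyl member, 49%, are about the same.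

Each member can then be read for itself. C2-C4 is further along than C7-O3 at the transition state of the acetyl member, and C2-C4 is further along than C7-O3 at the transition state of the methylthio member. The transition state is early in both members. At the far end of the step stand the two ring products, and there the reaction energy in electronic energy between the separate, relaxed molecules of the two sides at ωB97M-V/def2-TZVP//B3LYP-D3(BJ)/def2-SVP in the gas phase for the acetyl member, -31.7 kcal/mol, is higher than that for the methylthio member, -36.4 kcal/mol.

Does the C7-O3 distance at the transition state go along with the barrier here?

In this pair the lower barrier in electronic energy above the separated molecules at ωB97M-V/def2-TZVP//B3LYP-D3(BJ)/def2-SVP in the gas phase goes with the longer C7-O3 distance at the transition state.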